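What has to be known before any barrier can be quoted? The structures come first: `[O-:6][c:3]1nnc(-c2ccccc2)c(c1)/C=C/C(OC)=O.[CH3:7][Br:2]>>C(/C(OC)=O)=C\c1c(-c2ccccc2)nn[c:3]([O:6][CH3:7])c1.[Br-:2]`. In the substrate, C3 is a ring carbon that carries the negatively charged O6, with a ring nitrogen on one side and a ring carbon bearing one hydrogen on the other. The phenyl group and the side chain with the ester group stand on other ring carbons. In the bromomethane, C7 carries Br2 and three hydrogens. Between the two sides O6-C7 forms and C7-Br2 breaks, and the products hold a methoxy group on C3 and a bromide ion. The drawing shows a substitution of halide by an aryloxide.

How high is the barrier of this step, and what exactly does such a number refer to? Before any energy can mean something, its terms must be fixed: barriers start from the isolated molecules, in gas-phase electronic energy, unless said otherwise. Both energies and geometries were computed with OrbMol v2 (a neural network potential). How high, then, is the saddle point? The step carries a barrier of 3.2 kcal/mol, in electronic energy, above the separate molecules. The path began from one initial conformer.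

Free energy is the next kind to ask about, and it needs a treatment of the soft vibrations. In the treatment of low modes after Grimme, each vibration's entropy lies between that of a harmonic oscillator and that of a free rotor, the softer the vibration, the closer to the rotor, while zero-point energy and enthalpy stay harmonic. What does this change of kind do to the number? The barrier measured from the isolated molecules rises by 11.8 kcal/mol as free energy (1 atm, 298 K, low modes after Grimme) takes the place of electronic energy. The count in this kind of energy comes out as a barrier of 15.0 kcal/mol, in free energy, above the separate molecules.

One question remains open: where does the count begin? The two partners also form a pair in contact, and that pair offers a zero of its own. For this pair the same saddle point gives a barrier of 13.8 kcal/mol, in electronic energy, above the complex of the two partners. How far apart do the two zeros lie? From the complex of both partners the electronic barrier is 10.6 kcal/mol higher than from the isolated molecules. And in free energy, the pair gives a barrier of 15.1 kcal/mol, in free energy, above the complex of both partners. The potential imitates ωB97M-V with def2-TZVPD.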